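Start with the two molecules as drawn. The azide `C[N:7]=[N+:6]=[N-:8]` carries a methyl group on N7, while N6 sits in the middle of the chain and N8 stands bare at its end. The alkene `CS(=O)(=O)/[CH:9]=[CH:3]/C` has two different ends: C9 carries the methylsulfonyl group and C3 carries a methyl group.

Which bonds can form? The azide offers its two ends, N7 and N8, to the two carbons of the double bond, and there are two ways to pair them. On the methylsulfonyl-bearing carbon at substituted nitrogen path, drawn `C[N:7]=[N+:6]=[N-:8].CS(=O)(=O)/[CH:9]=[CH:3]/C>>CS(=O)(=O)[C@@H:9]1[N:7](C)[N:6]=[N:8][C@H:3]1C`, N7-C9 forms and N8-C3 forms. On the methylsulfonyl-bearing carbon at terminal nitrogen path, drawn `C[N:7]=[N+:6]=[N-:8].CS(=O)(=O)/[CH:9]=[CH:3]/C>>CS(=O)(=O)[C@@H:9]1[N:8]=[N:6][N:7](C)[C@H:3]1C`, N7-C3 forms and N8-C9 forms. Each product is a ring of five atoms. On both paths C3-C9 drops to a single bond and N7-N6 drops to a single bond.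

What would one expect from these structures alone? The forecaster reasoned that the methylsulfonyl group would draw electron density out of the double bond. It reasoned that the filled orbital of the azide would then meet the empty orbital of the alkene. The largest coefficient of that filled orbital was wrongly expected on N8, which the forecaster mistook for the nucleophilic end of the dipole; in an azide that end is the substituted nitrogen, here N7. The largest coefficient of the empty orbital was expected on C3, remote from the sulfonyl group. C9 should be the place to hold negative charge, and it should bond to N7, which the forecaster, by the same mistake, took for the electrophilic end in place of N8. On that mistaken picture of the azide, the forecaster expected that large would pair with large, N8 with C3 and N7 with C9. The forecaster expected that the methylsulfonyl-bearing carbon at substituted nitrogen path would have the lower barrier, and it guessed a definite gap between the two.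

What follows is electronic energy at ωB97M-V/def2-TZVP on geometries from B3LYP-D3(BJ)/def2-SVP in the gas phase, with each barrier counted from the separated molecules, wherever nothing else is named. The blind forecast that the methylsulfonyl-bearing carbon at substituted nitrogen path would have the lower barrier does not hold: the barrier in electronic energy above the separated molecules at ωB97M-V/def2-TZVP//B3LYP-D3(BJ)/def2-SVP in the gas phase on the methylsulfonyl-bearing carbon at substituted nitrogen path, 17.1 kcal/mol, is higher than that on the methylsulfonyl-bearing carbon at terminal nitrogen path, 15.9 kcal/mol. On the size of the gap, the blind forecast of 2.0 kcal/mol for the gap by which the methylsulfonyl-bearing carbon at substituted nitrogen path would lie below the other, both barriers taken in electronic energy above the separated molecules at ωB97M-V/def2-TZVP//B3LYP-D3(BJ)/def2-SVP in the gas phase, came out 3.2 kcal/mol too large.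

Where does that leave the two paths in the calculation? The barrier in electronic energy above the separated molecules at ωB97M-V/def2-TZVP//B3LYP-D3(BJ)/def2-SVP in the gas phase of the methylsulfonyl-bearing carbon at terminal nitrogen path lies 1.2 kcal/mol below that of the methylsulfonyl-bearing carbon at substituted nitrogen path. The methylsulfonyl-bearing carbon at terminal nitrogen path is favoured over the methylsulfonyl-bearing carbon at substituted nitrogen path, of the paths computed. Only some of the levels tried name this same path, and the verdict here is that of ωB97M-V/def2-TZVP.

How far have the bonds come at the saddle point? The bond orders are of Wiberg's kind, in the IAO basis and the charges are IAO charges, at B3LYP-D3(BJ)/def2-SVP. The transition state is early in both paths. The two paths are about the same in the mean share of their change in bond order that the two forming bonds have made, the charge on N7, the charge on N8 and the synchronicity, all at the transition state.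

That leaves the two alkene carbons to compare. The calculation places -0.36 e on C9 at the transition state of the methylsulfonyl-bearing carbon at substituted nitrogen path and -0.11 e on C3. Its rival has -0.41 e on C9 at the transition state of the methylsulfonyl-bearing carbon at terminal nitrogen path and -0.06 e on C3.

What of the two products? The reaction energy in electronic energy between the separate, relaxed molecules of the two sides at ωB97M-V/def2-TZVP//B3LYP-D3(BJ)/def2-SVP in the gas phase on the methylsulfonyl-bearing carbon at terminal nitrogen path, -32.6 kcal/mol, is lower than that on the methylsulfonyl-bearing carbon at substituted nitrogen path, -29.6 kcal/mol.

Last comes the same pair of barriers from the method that supplied the geometries. The barrier in electronic energy above the separated molecules at B3LYP-D3(BJ)/def2-SVP in the gas phase on the methylsulfonyl-bearing carbon at substituted nitrogen path, 9.0 kcal/mol, and that on the methylsulfonyl-bearing carbon at terminal nitrogen path, 9.4 kcal/mol, are about the same.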